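The reactant `C[C:8]1=[CH:7]O[C@@H:1](O)[C:3]1=O` is a five-membered ring made of the ring oxygen and four carbons. C1 carries a hydroxyl group and is bonded both to the ring oxygen and to the carbonyl carbon C3. C3 is in turn bonded to C8, which bears a methyl group and is drawn with a double bond to C7. C7 carries one hydrogen and is the other carbon neighbour of the ring oxygen. In the product `C[C:8](=[C:3]=O)[C@H:7]1O[C@H:1]1O` the ring oxygen still holds C1 and C7, and these two carbons are now joined to each other, so a three-membered ring is drawn there. The hydroxyl group stays on C1. The carbonyl carbon C3 has left C1 and is attached to C8 alone, with double bonds drawn on both of its sides.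

Read as bond changes, C1-C7 forms and C1-C3 breaks. C3-C8 rises to a double bond, and C8-C7 drops to a single bond. The atoms C1, C3, C8 and C7 carry all four changes, and at the saddle point the reacting atoms form a ring of four atoms.

Two questions are open. How high is the barrier of this rearrangement? By how much does that number differ among the levels applied to the same stationary points? For the convention, the level is B3LYP-D3(BJ)/def2-SVP in the gas phase and the energies are given in electronic energy, unless something else is named; a barrier is counted from the minimum at the reactant end of the path.

As for the height, with the saddle point and the minima on both sides kept as optimised at B3LYP-D3(BJ)/def2-SVP, the barrier in electronic energy above the minimum at the reactant end of the path in the gas phase comes to 81.3 kcal/mol at B3LYP-D3(BJ)/def2-SVP, 80.9 kcal/mol at B3LYP/def2-SVP, 82.0 kcal/mol at M06-2X/def2-TZVP and 82.9 kcal/mol at ωB97M-V/def2-TZVP.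

The energy of the product end relative to the reactant end is the second quantity. The geometry's own level yields a reaction energy of 33.5 kcal/mol in electronic energy between the minima at the two ends of the path at B3LYP-D3(BJ)/def2-SVP in the gas phase. The single points that come next in the order of levels lead to a reaction energy of 33.1 kcal/mol in electronic energy between the minima at the two ends of the path at B3LYP/def2-SVP//B3LYP-D3(BJ)/def2-SVP in the gas phase. Next comes a reaction energy of 29.0 kcal/mol in electronic energy between the minima at the two ends of the path at M06-2X/def2-TZVP//B3LYP-D3(BJ)/def2-SVP in the gas phase. The remaining level has a reaction energy of 31.1 kcal/mol in electronic energy between the minima at the two ends of the path at ωB97M-V/def2-TZVP//B3LYP-D3(BJ)/def2-SVP in the gas phase.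

The shifts of the barrier against the geometry's own level are taken in the same order of levels. Going from B3LYP-D3(BJ)/def2-SVP to B3LYP/def2-SVP//B3LYP-D3(BJ)/def2-SVP, in electronic energy in the gas phase, moves the barrier, counted from the minimum at the reactant end of the path, by 0.4 kcal/mol, which counts as about the same. Going from B3LYP-D3(BJ)/def2-SVP to M06-2X/def2-TZVP//B3LYP-D3(BJ)/def2-SVP, in electronic energy in the gas phase, moves the barrier, counted from the minimum at the reactant end of the path, by 0.7 kcal/mol, which counts as about the same. Going from B3LYP-D3(BJ)/def2-SVP to ωB97M-V/def2-TZVP//B3LYP-D3(BJ)/def2-SVP, in electronic energy in the gas phase, raises the barrier, counted from the minimum at the reactant end of the path, by 1.6 kcal/mol.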